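Which groups sit on or next to the reacting atoms of `C[C:1]([CH3:8])=[C:7](C)/[CH:6]=[N:3]/c1ccoc1>>C[C:1](=[CH2:8])/[C:7](C)=[CH:6]\[NH:3]c1ccoc1`? C8 is a methyl carbon on C1, and C1 carries a second methyl group. C7 is double-bonded to C1 and carries a methyl group of its own. C6 bears one hydrogen and is double-bonded to N3, and N3 carries a furan ring.

Which bonds must change? H8 sits on C8 on the left and on N3 on the right. H8-N3 forms and H8-C8 breaks. C8-C1 rises to a double bond, C1-C7 drops to a single bond, C7-C6 rises to a double bond, and C6-N3 drops to a single bond. The step drawn here, read from left to right, is a [1,5] sigmatropic shift of hydrogen from a methyl group, cis to the imine carbon and facing the lone pair of nitrogen, to the nitrogen of a 1-azadiene, giving a dienamine.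

What should this cost? The forecaster reasoned that H8 would have to be shared between C8 and N3 at the saddle point. It expected the nitrogen end to help somewhat against an all-carbon chain, because the forming bond to nitrogen would be strong. It also expected the methyl groups on C1 and C7 to lend electron density to developing partial charges. The forecaster concluded that the barrier should lie somewhat under that of the all-carbon case.

Where should the product lie? The forecaster reasoned that going from imine to enamine would be uphill. It thought a weaker carbon-carbon double bond would replace the carbon-nitrogen one, and it expected a terminal alkene to be less stabilized than the tetrasubstituted one. It judged that diene conjugation and donation from the nitrogen lone pair into the ring would compensate in part. The product was therefore expected to lie modestly above the reactant.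

How high is the barrier? For this question and those behind it, unless something else is named, barriers are counted from the reactant at its lowest located minimum and given in electronic energy, in the gas phase, at ωB97M-V/def2-TZVP//B3LYP-D3(BJ)/def2-SVP. The calculation finds a barrier that comes to 31.5 kcal/mol above the reactant at its lowest located minimum, in electronic energy at ωB97M-V/def2-TZVP//B3LYP-D3(BJ)/def2-SVP in the gas phase. The blind forecast of 33.0 kcal/mol for the barrier in electronic energy above the reactant at its lowest located minimum at ωB97M-V/def2-TZVP//B3LYP-D3(BJ)/def2-SVP in the gas phase came out 1.5 kcal/mol too high, which counts as a hit.

What happens to that figure in other kinds of energy? Zero-point energy comes in with a barrier that comes to 28.6 kcal/mol above the reactant at its lowest located minimum, in electronic energy with zero-point energy at ωB97M-V/def2-TZVP//B3LYP-D3(BJ)/def2-SVP in the gas phase. Enthalpy comes next, with a barrier that comes to 27.9 kcal/mol above the reactant at its lowest located minimum, in enthalpy at ωB97M-V/def2-TZVP//B3LYP-D3(BJ)/def2-SVP in the gas phase. The harmonic treatment brings a barrier that comes to 29.7 kcal/mol above the reactant at its lowest located minimum, in free energy (harmonic, 1 atm) at ωB97M-V/def2-TZVP//B3LYP-D3(BJ)/def2-SVP in the gas phase. The treatment of the low modes then brings a barrier that comes to 29.4 kcal/mol above the reactant at its lowest located minimum, in free energy (low modes after Grimme, 1 atm) at ωB97M-V/def2-TZVP//B3LYP-D3(BJ)/def2-SVP in the gas phase.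

For a dissolved species, the standard state of a free energy is the reference concentration at which that free energy is quoted. On that footing the step has a barrier that comes to 29.7 kcal/mol above the reactant at its lowest located minimum, in free energy (harmonic, 1 M) at ωB97M-V/def2-TZVP//B3LYP-D3(BJ)/def2-SVP in the gas phase. With the low modes treated after Grimme, it has a barrier that comes to 29.4 kcal/mol above the reactant at its lowest located minimum, in free energy (low modes after Grimme, 1 M) at ωB97M-V/def2-TZVP//B3LYP-D3(BJ)/def2-SVP in the gas phase.

From where is the climb counted? All of these figures start at the reactant's lowest minimum. The path itself begins at a minimum of its own, and from there the calculation reports a barrier that comes to 28.3 kcal/mol above the minimum at the reactant end of the path, in electronic energy at ωB97M-V/def2-TZVP//B3LYP-D3(BJ)/def2-SVP in the gas phase.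

Where does the step lead? The step has a 1.5 kcal/mol reaction energy between the minima at the two ends of the path, in electronic energy at ωB97M-V/def2-TZVP//B3LYP-D3(BJ)/def2-SVP in the gas phase. Beside it stands a 1.5 kcal/mol reaction energy between the minima at the two ends of the path, in electronic energy at B3LYP-D3(BJ)/def2-SVP in the gas phase. Last comes a 4.7 kcal/mol reaction energy between the reactant and the product, each at its lowest located minimum, in electronic energy at ωB97M-V/def2-TZVP//B3LYP-D3(BJ)/def2-SVP in the gas phase. The blind forecast of 5.0 kcal/mol for the reaction energy in electronic energy between the reactant and the product, each at its lowest located minimum at ωB97M-V/def2-TZVP//B3LYP-D3(BJ)/def2-SVP in the gas phase came out 0.3 kcal/mol too high, which counts as a hit.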